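`O=[C:2]1[CH2:4][CH:6](Br)[CH2:7]1>>O=[C:2]=[CH2:4].Br[CH:6]=[CH2:7]`

`COc1cccc([CH:6]2[CH2:4][C:2](=O)[CH2:7]2)c1>>COc1cccc([CH:6]=[CH2:7])c1.O=[C:2]=[CH2:4]`

The pair shown is made of two reactions of a single class: from left to right as drawn, a [2+2] cycloreversion of a cyclobutanone to a ketene and an alkene each time.

In the bromo member and in the 3-methoxyphenyl member alike, the left-hand side is a single molecule with a four-membered carbon ring: C2 bears the carbonyl oxygen, and C4 and C7 are methylene carbons that link C2 to C6. The right-hand side of each holds two separate molecules: the ketene, built from C2, C4 and the oxygen, and an alkene, built from C6 and C7. Both reactions change the same bonds: C4-C6 breaks and C7-C2 breaks, and the ring is lost. C4-C2 rises to a double bond, and C6-C7 rises to a double bond. The one group that is changed sits on C6, an atom whose bonds change. In the bromo member it is a bromine atom. In the 3-methoxyphenyl member it is a benzene ring bonded to C6 through one ring carbon, with a methoxy group at the meta position. That methoxy group is bonded to no atom whose bonds change. On the left-hand side the group stands on the ring carbon joined to C4 and C7; on the right-hand side it stands on the alkene carbon C6, next to C7. The ketene carries no part of the group.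

Lower means more negative or less positive, and a lower member is named only where the two differ by more than 1.0 kcal/mol; the reaction energies compared come from the single level B3LYP-D3(BJ)/def2-SVP, for the gas phase; the four numbers rest on the structures optimised at B3LYP-D3(BJ)/def2-SVP, on which the harmonic frequencies are computed at the same level; either member's reaction energy is a difference between the separate, relaxed molecules of the two sides: right-hand side less left-hand side; free energy is meant at 298.15 K, with each molecule as an ideal gas at 1 atm; where one molecule becomes two, vibration is traded for the free motion of a further molecule, and the entropy so gained puts the reaction energy in free energy below the electronic one.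

In electronic energy the reaction energy of the bromo member is 27.7 kcal/mol and that of the 3-methoxyphenyl member 23.9 kcal/mol: a difference of 3.8 kcal/mol, and the 3-methoxyphenyl member lies lower.

The reaction energies in free energy are 11.5 kcal/mol (the bromo member) and 7.8 kcal/mol (the 3-methoxyphenyl member): the 3-methoxyphenyl member is lower in reaction energy by 3.7 kcal/mol.

The difference, the 3-methoxyphenyl member's reaction energy less the bromo member's, is itself a reaction energy: that of a formal exchange, the 3-methoxyphenyl member's reaction run forwards and the bromo member's run backwards.

On going from electronic energy to free energy the reaction energy of the bromo member shifts by -16.2 kcal/mol, the one of the 3-methoxyphenyl member by -16.1 kcal/mol; that takes the difference from -3.8 kcal/mol to -3.7 kcal/mol: a change of 0.1 kcal/mol.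

In this class, where 49 pairs of 48 reactions are counted, this change of the kind of energy shifts a reaction energy by 16.2 kcal/mol and the difference within a pair by 0.4 kcal/mol, median sizes; in eight pairs out of ten the difference changes by at most 0.7 kcal/mol; of 38 pairs with a lower member in electronic energy, that member is still the lower in free energy in 38, the other one in none, and the call is too close in none; that count includes this pair.

If the pair is a new one of this class, take the difference as it stands in electronic energy and use that value in free energy: eight pairs out of ten stay within 0.7 kcal/mol; in 38 of the 38 ranked pairs the lower member stays the same; for a single reaction energy the median shift is 16.2 kcal/mol, two times the difference's 0.4 kcal/mol or more; the counts compare one setting with the other and give no verdict on the harmonic treatment.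

This pair's own difference changes by 0.1 kcal/mol between the two settings, within the rule's 0.7 kcal/mol; and the 3-methoxyphenyl member keeps the lower reaction energy from electronic energy to free energy.

How often such an estimate holds was counted on some computed cases of the class; for further cases it may hold less often.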